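The ketene `CO[C:5](C)=[C:8]=O` bears two groups on C5, a methoxy group and a methyl group, and C5 is joined by a double bond to C8, which carries the terminal oxygen through a second double bond. The carbonyl compound `COC(C[CH:2]=[O:9])OC` has one hydrogen on C2, a double bond from C2 to O9, and a methylene group on C2 that links it to a carbon carrying two methoxy groups and one hydrogen. With labels on the reacting atoms, the reaction as drawn is `CO[C:5](C)=[C:8]=O.COC(C[CH:2]=[O:9])OC>>COC(C[C@@H:2]1[C@@:5](C)(OC)[C:8](=O)[O:9]1)OC`. The product `COC(C[C@H:2]1[O:9][C:8](=O)[C@:5]1(C)OC)OC` holds a four-membered ring. Two bonds form, C5-C2 and C8-O9. C5-C8 drops to a single bond, and C2-O9 drops to a single bond. C8 keeps its terminal oxygen as a carbonyl group, C5 keeps its methoxy group and its methyl group, and C2 keeps its hydrogen and its methylene group. The two methoxy groups of the side chain stand on a carbon two bonds away from C2 and take part in none of the drawn bond changes. In the product as drawn, C2 and C5 are both stereocentres. The step drawn here, read from left to right, is a [2+2] cycloaddition of a ketene with a carbonyl compound to a beta-lactone.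

Three things remain open: how high the barrier stands, where the transition state lies on the path, and how far the two new bonds have come at a point past it. Two conventions apply to what comes next. Energies are given in electronic energy at B3LYP-D3(BJ)/def2-SVP in the gas phase, unless something else is named, and a barrier is counted from the complex of the two partners. The charges are IAO charges and the bond orders are of Wiberg's kind, in the IAO basis. The path has a single stage.

Where do C5, C2, C8 and O9 stand near the start of the stretch in which the bonds change? At 3% of the stretch of the path in which the bonds change the electronic energy at B3LYP-D3(BJ)/def2-SVP in the gas phase is 15.0 kcal/mol above the complex of the two partners, with C5-C2 at 2.58 Å (bond order 0.05), C8-O9 at 2.21 Å (0.09). How high is the barrier on this path? The calculation gives a 24.0 kcal/mol barrier in electronic energy above the complex of the two partners at B3LYP-D3(BJ)/def2-SVP in the gas phase, and right beside it stands a 25.9 kcal/mol barrier in electronic energy above the complex of the two partners at ωB97M-V/def2-TZVP//B3LYP-D3(BJ)/def2-SVP in the gas phase. Where on the path does the transition state lie? The transition state lies at 23% of the stretch of the path in which the bonds change. Judged by how far the bond changes have come, the transition state is early. How far have C5-C2 and C8-O9 come at the middle of the stretch? At 50% of the stretch of the path in which the bonds change the electronic energy at B3LYP-D3(BJ)/def2-SVP in the gas phase is 11.7 kcal/mol above the complex of the two partners, with C5-C2 at 2.02 Å (bond order 0.63), C8-O9 at 1.43 Å (0.86). At 50% of that stretch the path is not yet at its end: the energy there lies 46.4 kcal/mol above the minimum at the product end of the path. For the step as a whole the computed value is a -34.7 kcal/mol reaction energy in electronic energy between the minima at the two ends of the path at B3LYP-D3(BJ)/def2-SVP in the gas phase.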